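How high is the barrier of this step, when one saddle point can be quoted as so many numbers?

Start with the drawing, `[CH2:5]=[N+:4]=[N-:8].C/[CH:9]=[CH:7]\C1CCCC1>>C[C@H:9]1[CH2:5][N:4]=[N:8][C@H:7]1C1CCCC1`. On the alkene, C9 carries a methyl group and C7 a cyclopentyl ring. In the other partner, C5 is a methylene end bound to N4, and N8 is the terminal nitrogen, also bound to N4. N4 bears the formal positive charge and N8 the negative one. The new bonds are C5-C9 and N8-C7, and they close a five-membered ring. C5-N4 drops to a single bond, and C9-C7 drops to a single bond.

The step drawn here, read from left to right, is a 1,3-dipolar cycloaddition of a diazo compound to an alkene.

The forecaster reasoned that this dipole would prefer alkenes with electron-withdrawing groups. It reasoned that the methyl and cyclopentyl groups were weakly donating. The forecaster argued that they would raise the alkene's accepting orbital and mismatch it with the dipole. A barrier well above that of an activated alkene should follow. The forecaster reasoned that a carbon-carbon pi bond and a carbon-nitrogen pi-type interaction would be traded for two new sigma bonds. It expected a strongly exothermic step. It thought alkyl substitution would reduce that exothermicity slightly.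

Now let us put numbers on the climb. What follows is electronic energy at ωB97M-V/def2-TZVP on geometries from B3LYP-D3(BJ)/def2-SVP in the gas phase, with each barrier counted from the separated molecules, wherever nothing else is named. The calculation gives a barrier of 18.6 kcal/mol in electronic energy above the separated molecules at ωB97M-V/def2-TZVP//B3LYP-D3(BJ)/def2-SVP in the gas phase. On the height of this saddle point, the blind forecast of 18.0 kcal/mol for the barrier in electronic energy above the separated molecules at ωB97M-V/def2-TZVP//B3LYP-D3(BJ)/def2-SVP in the gas phase was 0.6 kcal/mol too low, which counts as a hit.

Now we walk through the kinds of energy, one term at a time. Zero-point motion comes next, with a barrier of 20.5 kcal/mol in electronic energy with zero-point energy above the separated molecules at ωB97M-V/def2-TZVP//B3LYP-D3(BJ)/def2-SVP in the gas phase. The enthalpy of activation is the enthalpy difference between the transition state and the starting point, which counts the thermal energy of motion and the pressure-volume term beside the electronic energy. That step brings a barrier of 19.5 kcal/mol in enthalpy above the separated molecules at ωB97M-V/def2-TZVP//B3LYP-D3(BJ)/def2-SVP in the gas phase. Thermal motion and entropy then enter with a barrier of 33.6 kcal/mol in free energy (harmonic, 1 atm) above the separated molecules at ωB97M-V/def2-TZVP//B3LYP-D3(BJ)/def2-SVP in the gas phase. The low modes get their own treatment in a barrier of 33.2 kcal/mol in free energy (low modes after Grimme, 1 atm) above the separated molecules at ωB97M-V/def2-TZVP//B3LYP-D3(BJ)/def2-SVP in the gas phase. The standard state is the last switch, which brings a barrier of 31.7 kcal/mol in free energy (harmonic, 1 M) above the separated molecules at ωB97M-V/def2-TZVP//B3LYP-D3(BJ)/def2-SVP in the gas phase. Its low-mode counterpart is a barrier of 31.3 kcal/mol in free energy (low modes after Grimme, 1 M) above the separated molecules at ωB97M-V/def2-TZVP//B3LYP-D3(BJ)/def2-SVP in the gas phase.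

From where is the climb counted? So far the zero has been the separated molecules. The two partners also form a complex at the reactant end of the path, and that minimum is a second zero. Counting from it gives a barrier of 21.8 kcal/mol in electronic energy above the complex of the two partners at ωB97M-V/def2-TZVP//B3LYP-D3(BJ)/def2-SVP in the gas phase. The same zero also carries a barrier of 25.4 kcal/mol in free energy (low modes after Grimme, 1 M) above the complex of the two partners at ωB97M-V/def2-TZVP//B3LYP-D3(BJ)/def2-SVP in the gas phase. Counted from the complex of the two partners the barrier in electronic energy at B3LYP-D3(BJ)/def2-SVP in the gas phase is 4.5 kcal/mol higher than counted from the separated molecules. The depth of the complex is no sharp number here: in a double-zeta basis close partners borrow each other's basis functions, and that lowers both the complex and the transition state by a few kcal/mol against the separated molecules.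

Now look at where the step leads. The path closes with a reaction energy of -34.8 kcal/mol in electronic energy between the minima at the two ends of the path at ωB97M-V/def2-TZVP//B3LYP-D3(BJ)/def2-SVP in the gas phase. The path also has a reaction energy of -28.1 kcal/mol in electronic energy between the minima at the two ends of the path at B3LYP-D3(BJ)/def2-SVP in the gas phase. The full balance is a reaction energy of -39.7 kcal/mol in electronic energy between the separate, relaxed molecules of the two sides at ωB97M-V/def2-TZVP//B3LYP-D3(BJ)/def2-SVP in the gas phase. The blind forecast of -34.0 kcal/mol for the reaction energy in electronic energy between the separate, relaxed molecules of the two sides at ωB97M-V/def2-TZVP//B3LYP-D3(BJ)/def2-SVP in the gas phase was 5.7 kcal/mol too high.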